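`CC(C)/[CH:8]=[S+:6]/[O-:3].C[C:5]#[C:2]CC#N`

Five atoms make up the ring in which the bonds change, C8, S6, O3, C2 and C5, in `CC(C)/[CH:8]=[S+:6]/[O-:3].C[C:5]#[C:2]CC#N>>CC(C)[C@H:8]1[S:6][O:3][C:2](CC#N)=[C:5]1C`. As drawn, from left to right, this step is a 1,3-dipolar cycloaddition of a sulfine (a thiocarbonyl oxide) to an alkyne. This sulfine has two forms, and this step starts from the one with the larger group on carbon across from the oxygen; its barrier and reaction energy count from that form alone. The sulfine carries the isopropyl group on C8, and its sulfur S6 stands between C8 and O3. The alkyne carries a methyl group on C5 and, on C2, the methylene that bears the cyano group. Read across the arrow, two bonds form: C8-C5 closes one side of the ring and O3-C2 closes the other. C8-S6 drops to a single bond. C5 and C2 start with a triple bond between them and end with a double bond inside the ring. That much the drawing tells. What it leaves open has to be asked in turn: how high is the saddle point, above what, and by which method?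

A height needs its terms. Here, what follows is electronic energy at ωB97M-V/def2-TZVP on geometries from B3LYP-D3(BJ)/def2-SVP in the gas phase, with each barrier counted from the separated molecules, wherever nothing else is named. The step faces a barrier that comes to 20.9 kcal/mol in electronic energy above the separated molecules at ωB97M-V/def2-TZVP//B3LYP-D3(BJ)/def2-SVP in the gas phase.

But is that the only honest starting point? Two partners may settle into a complex ahead of the saddle point, and that minimum is a zero of its own. From there the step faces a barrier that comes to 25.5 kcal/mol in electronic energy above the complex of the two partners at ωB97M-V/def2-TZVP//B3LYP-D3(BJ)/def2-SVP in the gas phase. How far apart do the two zeros lie at the level that supplied the geometries? Counted from the complex of the two partners the barrier in electronic energy at B3LYP-D3(BJ)/def2-SVP in the gas phase is 8.1 kcal/mol higher than counted from the separated molecules. One caution: in a basis of this size each partner borrows the other's basis functions once the two are close, which lowers the complex and the transition state by a few kcal/mol against the separated molecules (basis-set superposition).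

What becomes of the height when the method changes and the structures stay? Keeping the structures of the saddle point and of the minima on both sides as B3LYP-D3(BJ)/def2-SVP gave them, the barrier in electronic energy above the separated molecules in the gas phase is 10.2 kcal/mol at B3LYP-D3(BJ)/def2-SVP, 15.4 kcal/mol at M06-2X/6-311+G(d,p), 21.3 kcal/mol at M06-2X/def2-TZVP, 10.1 kcal/mol at PBE0-D3(BJ)/def2-SVP and 20.9 kcal/mol at ωB97M-V/def2-TZVP. A sceptic wants each change spelled out against the level that supplied the geometries. To begin with, from B3LYP-D3(BJ)/def2-SVP to PBE0-D3(BJ)/def2-SVP//B3LYP-D3(BJ)/def2-SVP the barrier, counted from the separated molecules, moves by 0.1 kcal/mol: the two values count as about the same; both barriers are in electronic energy in the gas phase. Next, from B3LYP-D3(BJ)/def2-SVP to M06-2X/6-311+G(d,p)//B3LYP-D3(BJ)/def2-SVP the barrier, counted from the separated molecules, rises by 5.2 kcal/mol; both barriers are in electronic energy in the gas phase. Then, from B3LYP-D3(BJ)/def2-SVP to M06-2X/def2-TZVP//B3LYP-D3(BJ)/def2-SVP the barrier, counted from the separated molecules, rises by 11.1 kcal/mol; both barriers are in electronic energy in the gas phase.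

One question about the surroundings remains: how far does a continuum move the barrier? For one solvent, at B3LYP-D3(BJ)/def2-SVP, in electronic energy, a conductor-like polarizable continuum model of toluene in place of the gas phase raises the barrier, counted from the separated molecules, by 2.0 kcal/mol, and at B3LYP-D3(BJ)/def2-SVP, in electronic energy, the SMD (solvation model based on density) continuum model of toluene in place of the gas phase raises the barrier, counted from the separated molecules, by 2.7 kcal/mol. For the other, at B3LYP-D3(BJ)/def2-SVP, in electronic energy, a conductor-like polarizable continuum model of acetonitrile in place of the gas phase raises the barrier, counted from the separated molecules, by 3.8 kcal/mol, and at B3LYP-D3(BJ)/def2-SVP, in electronic energy, the SMD (solvation model based on density) continuum model of acetonitrile in place of the gas phase raises the barrier, counted from the separated molecules, by 4.0 kcal/mol.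

Where does the step lead? The step has a reaction energy of -47.7 kcal/mol in electronic energy between the minima at the two ends of the path at ωB97M-V/def2-TZVP//B3LYP-D3(BJ)/def2-SVP in the gas phase. Its path also shows a reaction energy of -56.6 kcal/mol in electronic energy between the minima at the two ends of the path at B3LYP-D3(BJ)/def2-SVP in the gas phase.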